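`C[NH:6][NH:7][CH:5](N)[CH:4](N)N`

Look at C4-H6, C5-C4 and N6-H6, the bonds to be made and broken in this step: `C[NH:6][NH:7][CH:5](N)[CH:4](N)N>>C/[N:6]=[NH+:7]/[CH-:5]N.N[CH2:4]N`. Sorted by what happens to the bonds, this step stands with steps that start from one molecule, from a public data set, recomputed alike, in which likewise a carbon-hydrogen bond forms, a carbon-carbon bond breaks, a hydrogen-nitrogen bond breaks and a nitrogen-nitrogen single bond becomes a double bond. The sorting looks at the changing bonds and at which of them share an atom, at nothing beyond in the molecule; the members hold up to 10 non-hydrogen atoms.

What do you have at the start? You have one open-chain molecule, `C[NH:6][NH:7][CH:5](N)[CH:4](N)N`, a hydrazine with a methyl group on one nitrogen and a two-carbon chain on the other. N6 carries the methyl group, the hydrogen H6 and N7. N7 carries one hydrogen and is bonded to C5. And the two carbons? C5 bears one hydrogen and one amino group, and it is bonded to C4, which bears one hydrogen and two amino groups. Where does H6 end up? N6-H6 breaks and C4-H6 forms, so H6 ends on a carbon three bonds from N6. C5-C4 breaks in the same step, and you are left with two molecules. What is new in them? In `N[CH2:4]N`, C4 bears two hydrogens beside its two amino groups. In `C/[N:6]=[NH+:7]/[CH-:5]N`, you find a nitrogen-nitrogen double bond: N6 bears the methyl group and no hydrogen, N7 bears a formal positive charge, and C5 bears a formal negative charge.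

Geometries from B3LYP-D3(BJ)/def2-SVP; on them electronic energies in the gas phase, barriers from the minimum at the reactant end of the path. This step's barrier is 63.9 kcal/mol at M06-2X/def2-TZVP and 64.6 kcal/mol at ωB97M-V/def2-TZVP: it moves by +0.7 kcal/mol. For that change the class's median is 0.0 kcal/mol over 57 steps computed alike; eight of ten lie between -0.5 kcal/mol and +0.4 kcal/mol; this step lies over the upper end of that span. In the median the class hardly moves, by 0.0 kcal/mol: what matters is the allowance; for a next step computed alike expect the barrier at ωB97M-V/def2-TZVP within 0.5 kcal/mol of its barrier at M06-2X/def2-TZVP plus the class's median: in the class itself that held for eight of ten or more of the steps. With nothing added this step's barriers at M06-2X/def2-TZVP and at ωB97M-V/def2-TZVP lie 0.7 kcal/mol apart; the class's median added gives a sum of 63.9 kcal/mol, 0.7 kcal/mol away: outside the allowance. This step is one of the 57 steps counted.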